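`Br[C:5]#[N+:9][O-:1].C[C:8](C)=[CH:6]C=O`

Two new bonds have to be made: C5-C8 forms and O1-C6 forms. No bond of either molecule breaks outright. The partners are `Br[C:5]#[N+:9][O-:1]`, a chain in which O1, N9 and C5 stand in a row with bromine on C5, and `C[C:8](C)=[CH:6]C=O`, whose C8 bears two methyl groups and whose C6 bears the aldehyde group.

What happens to the bonds between the new ones? As drawn, C5-N9 drops to a double bond, and C8-C6 drops to a single bond. The product `C[C:8]1(C)[C:5](Br)=[N:9][O:1][C@H:6]1C=O` is a ring of five atoms as drawn, with the bromine still on C5 and the aldehyde group still on C6.

What does the saddle point look like? The reacting atoms O1, N9, C5, C8 and C6 form a ring of five atoms there, and the aldehyde's carbonyl group is s-cis to the reacting C8-C6 double bond. This geometry, like those of the minima on both sides, was optimised at B3LYP-D3(BJ)/def2-SVP in the gas phase.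

How high is the climb to that saddle point? A convention comes before any energy: unless something else is named, an energy here is an electronic energy at B3LYP-D3(BJ)/def2-SVP in the gas phase, and a barrier is counted from the separated molecules. For the geometry's own level the calculation gives a barrier of 6.2 kcal/mol in electronic energy above the separated molecules at B3LYP-D3(BJ)/def2-SVP in the gas phase. The ring closure ends at a -43.3 kcal/mol reaction energy in electronic energy between the separate, relaxed molecules of the two sides at B3LYP-D3(BJ)/def2-SVP in the gas phase.

Every other level is a single point on those optimised geometries. What does the number become when the name of the level changes?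

The level whose name stands closest to the geometry's own comes next. It yields a barrier of 12.5 kcal/mol in electronic energy above the separated molecules at B3LYP/6-31G(d)//B3LYP-D3(BJ)/def2-SVP in the gas phase. As for the difference, set against B3LYP-D3(BJ)/def2-SVP, B3LYP/6-31G(d)//B3LYP-D3(BJ)/def2-SVP raises the barrier, counted from the separated molecules, by 6.3 kcal/mol, both in electronic energy in the gas phase. The product side lies at a -40.3 kcal/mol reaction energy in electronic energy between the separate, relaxed molecules of the two sides at B3LYP/6-31G(d)//B3LYP-D3(BJ)/def2-SVP in the gas phase.

What does a level with another name before that basis set return? Here the saddle point stands at a barrier of 10.1 kcal/mol in electronic energy above the separated molecules at M06-2X/6-31G(d)//B3LYP-D3(BJ)/def2-SVP in the gas phase. In the comparison, set against B3LYP-D3(BJ)/def2-SVP, M06-2X/6-31G(d)//B3LYP-D3(BJ)/def2-SVP raises the barrier, counted from the separated molecules, by 3.9 kcal/mol, both in electronic energy in the gas phase. For the whole step this level has a -56.9 kcal/mol reaction energy in electronic energy between the separate, relaxed molecules of the two sides at M06-2X/6-31G(d)//B3LYP-D3(BJ)/def2-SVP in the gas phase.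

One level remains, and it shares its basis set with the geometry's own level. Which reaction energy does it assign to the step? The single points come to a -50.0 kcal/mol reaction energy in electronic energy between the separate, relaxed molecules of the two sides at ωB97X-D/def2-SVP//B3LYP-D3(BJ)/def2-SVP in the gas phase. And the climb? The result is a barrier of 11.5 kcal/mol in electronic energy above the separated molecules at ωB97X-D/def2-SVP//B3LYP-D3(BJ)/def2-SVP in the gas phase. Against the starting value, set against B3LYP-D3(BJ)/def2-SVP, ωB97X-D/def2-SVP//B3LYP-D3(BJ)/def2-SVP raises the barrier, counted from the separated molecules, by 5.3 kcal/mol, both in electronic energy in the gas phase.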